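`O=c1o[cH:9][cH:4][cH:8][c:5]1C(F)(F)F.C1CC1[C:1]#[CH:7]>>O=C1O[C@@H:9]2[CH:4]=[CH:8][C@@:5]1(C(F)(F)F)[C:1](C1CC1)=[CH:7]2`

`O=c1o[cH:9][cH:4][cH:8][c:5]1C(F)(F)F.FC(F)(F)[C:1]#[CH:7]>>O=C1O[C@@H:9]2[CH:4]=[CH:8][C@@:5]1(C(F)(F)F)[C:1](C(F)(F)F)=[CH:7]2`

Read from left to right, both reactions drawn here are of one class: each is a Diels-Alder reaction of a 2-pyrone with an alkyne.

The two reactions part at one group: the cyclopropyl member carries a cyclopropyl group on the alkyne carbon C1, and the trifluoromethyl member carries a trifluoromethyl group on that same atom. C1 is itself a reacting atom, one that gains a bond, and its partner in the triple bond, C7, bears a hydrogen in both members. The other molecule is the same in both: the pyrone, a ring of one oxygen and five carbons. The ring oxygen stands between the carbonyl carbon and C9; C9, C4 and C8 each bear a hydrogen; and C5, bonded to the carbonyl carbon, bears a trifluoromethyl group of its own. The diene runs C5, C8, C4, C9, with C5 and C9 as its ends. Two bonds form in each member: C5-C1 and C9-C7. As drawn, no bond breaks. In the former pyrone ring, C5-C8 and C4-C9 drop to single bonds and C8-C4 rises to a double bond. C1-C7, a triple bond in the alkyne, stands as a double bond in the product. Each product is a bicyclic lactone with C5 and C9 as bridgeheads, linked by three bridges: C8-C4, C1-C7, and the carbonyl carbon with the ring oxygen. The varied group stands on C1, next to the bridgehead C5.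

The geometries come from the gas phase for both media; two barriers that lie 1.0 kcal/mol or less apart count as too close to call; electronic energy and the level B3LYP-D3(BJ)/def2-SVP apply to every barrier here; either member's barrier starts from the separated molecules. The cyclopropyl member comes to a barrier of 15.4 kcal/mol in the gas phase, the trifluoromethyl member to one of 19.2 kcal/mol: the two lie 3.8 kcal/mol apart, and the cyclopropyl member has the lower barrier. The barriers in a conductor-like polarizable continuum model of toluene are 15.9 kcal/mol for the cyclopropyl member and 19.2 kcal/mol for the trifluoromethyl member: the cyclopropyl member has the lower barrier, by 3.3 kcal/mol. The barriers move by +0.5 kcal/mol for the cyclopropyl member and by 0.0 kcal/mol for the trifluoromethyl member between the gas phase and the conductor-like model of toluene; taken as the trifluoromethyl member's barrier less the cyclopropyl member's, the gap is +3.8 kcal/mol in the gas phase and +3.3 kcal/mol in the conductor-like model of toluene, a move of 0.5 kcal/mol. Among 533 counted pairs that 315 reactions of the class form, the sizes of the moves have these medians: 0.7 kcal/mol for a barrier, 0.2 kcal/mol for a gap; for eight of ten gaps the move is 0.5 kcal/mol or less; where the gap is called in the gas phase, in 344 pairs, the order holds in the conductor-like model of toluene in 320, turns in none and is too close to call in 24; this pair is one of those counted. With a further pair of the class in view, take the gap in the gas phase as the estimate of the gap in the conductor-like model of toluene, usually to within 0.5 kcal/mol; a barrier by itself moves by 0.7 kcal/mol in the median, at least twice as far as a gap (0.2 kcal/mol); how true the continuum model is lies outside these numbers. With 0.5 kcal/mol, the move of this pair's gap lies within the allowance of 0.5 kcal/mol; the cyclopropyl member has the lower barrier in the gas phase and in the conductor-like model of toluene alike: the order holds.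

How often such an estimate holds was counted on some computed cases of the class; for further cases it may hold less often.

B3LYP-D3(BJ)/def2-SVP puts the gas-phase barriers too low: on the same geometries ωB97M-V/def2-TZVP gives 22.7 kcal/mol for the cyclopropyl member and 24.4 kcal/mol for the trifluoromethyl member.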